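`O=[c:9]1[o:2][n:8][c:3](-[c:7]2ccccn2)[o:6]1>>O=[C:9]=[O:2].c1cc[c:7]([N:8]=[C:3]=[O:6])nc1`

`COc1cc[c:7](-[c:3]2[n:8][o:2][c:9](=O)[o:6]2)cc1>>COc1cc[c:7]([N:8]=[C:3]=[O:6])cc1.O=[C:9]=[O:2]`

Each of the two reactions drawn here, read from left to right, is a loss of carbon dioxide from a dioxazolone to an isocyanate (the Lossen type).

Both reactions start from the same ring, and each atom label means the same thing in the two drawings. The ring has five atoms, C3, N8, O2, C9 and O6, and C9 also carries a carbonyl oxygen outside the ring. The bond changes are the same for the 2-pyridyl member and the 4-methoxyphenyl member: C7-C3 breaks, C7-N8 forms, N8-O2 breaks and C9-O6 breaks. C3-O6 rises to a double bond, and so does O2-C9.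

The one thing changed is the aromatic group on C3, joined through C7. It sits directly on an atom that gives up a bond, and its own atom C7 is a reacting atom as well. In the 2-pyridyl member, the six-membered ring has a nitrogen right next to C7. In the 4-methoxyphenyl member, the six-membered ring is all carbon, and the methoxy group stands on the ring carbon opposite C7.

Each reaction gives two molecules. C9, O2 and the carbonyl oxygen leave as carbon dioxide. The rest is an isocyanate, with the aromatic group now on N8 and the chain running from N8 through C3 to O6.

Electronic energy and the level B3LYP-D3(BJ)/def2-SVP hold for every barrier here; the energies in both media rest on the geometries optimised in the gas phase; gaps of 1.0 kcal/mol or less are left uncalled; either member's barrier starts from the reactant at its lowest located minimum.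

In the gas phase one finds a barrier of 41.5 kcal/mol for the 2-pyridyl member and of 41.5 kcal/mol for the 4-methoxyphenyl member; no gap shows to the tenth: too close to call.

The 2-pyridyl member comes to a barrier of 41.1 kcal/mol in a conductor-like polarizable continuum model of acetonitrile, the 4-methoxyphenyl member to one of 39.6 kcal/mol: the two lie 1.5 kcal/mol apart, and the 4-methoxyphenyl member has the lower barrier.

Going from the gas phase to the conductor-like model of acetonitrile, the barrier of the 2-pyridyl member moves by -0.4 kcal/mol, that of the 4-methoxyphenyl member by -1.9 kcal/mol; taken as the 4-methoxyphenyl member's barrier less the 2-pyridyl member's, the gap is 0.0 kcal/mol in the gas phase and -1.5 kcal/mol in the conductor-like model of acetonitrile, a move of 1.5 kcal/mol.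

Taking the counted pairs of the class together, 269 pairs of 190 reactions, by size, the median move is 0.7 kcal/mol for a barrier and 0.4 kcal/mol for a gap, and eight gaps of ten move by 0.9 kcal/mol or less; 63 of the pairs have a gap that is called in the gas phase: in the conductor-like model of acetonitrile the order is kept in 51 of these, turned round in none and too close to call in 12; this pair is among those counted.

If a further pair of this class is in question, take the gap in the gas phase as the estimate of the gap in the conductor-like model of acetonitrile, usually to within 0.9 kcal/mol; a barrier by itself moves by 0.7 kcal/mol in the median, more than a gap (0.4 kcal/mol) but less than twice as far; these numbers leave aside how near the continuum model comes to the truth.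

Worked on this pair: a move of 1.5 kcal/mol, beyond the 0.9 kcal/mol that eight of ten keep; and an order that cannot be called in the gas phase is called in the conductor-like model of acetonitrile: the lower barrier is the 4-methoxyphenyl member's.

How often such an estimate holds was counted on some computed cases of the class; for further cases it may hold less often.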